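What barrier and what transition state does the calculation assign to the step `CCO[C@]1(C)C[C@@H:7]2[C:2](=O)[O:4][C@H:5]1[CH:9]=[CH:8]2>>O=[C:2]=[O:4].CCO[C@]1(C)C[CH:7]=[CH:8][CH:9]=[CH:5]1`?

The forecaster pictured the bridge of C2 and O4 leaving the carbon ring as carbon dioxide. As drawn, C2 carries the carbonyl oxygen and is bonded to O4 and to C7, O4 is bonded to C5, and C8 and C9 share the double bond of the ring. The ethoxy and methyl groups sit on the ring carbon bonded to C5, and a methylene group links that carbon to C7. Neither that carbon nor the methylene group takes part in the drawn changes. C7-C2 and C5-O4 break. O4-C2 rises to a double bond, C7-C8 and C9-C5 rise to double bonds, and C8-C9 drops to a single bond. What stays behind is the diene `CCO[C@@]1(C)C=CC=CC1`, and the other fragment is `O=C=O`. No new bond links the two fragments.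

The step drawn here, read from left to right, is a retro-Diels-Alder loss of carbon dioxide from the bicyclic adduct of a 2-pyrone and an alkene.

The forecaster argued that the barrier would be set by the cost of stretching two sigma bonds. That cost, it reasoned, would have to be paid before cyclic electron delocalization in the transition state could pay it back. The forecaster judged the ethoxy and methyl groups to perturb the barrier only mildly, standing off the breaking bonds. The forecaster then guessed a single figure for the barrier. For the geometry, the forecaster judged C5-O4 to be the weaker bond and C7-C2 the stronger one. It expected C7-C2 to be the longer of the two at the saddle point, and it guessed a figure for each. The forecaster thought both bonds would be past their equilibrium lengths and short of the separated fragments. The forecaster concluded that the transition state would be neither clearly early nor late but central.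

The calculation locates a saddle point with a single imaginary frequency of 526i cm-1. C7-C2 makes up 70% of the stretching of the two breaking bonds in the imaginary mode, and C5-O4 makes up 30% of the stretching of the two breaking bonds in the imaginary mode. The path has a single stage.

How far has the carbon-carbon bond of the bridge stretched at that point? The optimised structures open with a C7-C2 distance of 1.53 Å at the reactant end of the path and arrive at a C7-C2 distance of 1.81 Å at the transition state. The forecast of 2.25 Å for C7-C2 proved 0.44 Å too long.

And the carbon-oxygen bond on the other side of the bridge? The same path starts at a C5-O4 distance of 1.45 Å at the reactant end of the path and comes to a C5-O4 distance of 2.18 Å at the transition state. The forecast of 2.10 Å for C5-O4 proved 0.08 Å too short, which counts as a hit. The guess that C7-C2 would be the longer of the two bonds at the saddle point did not hold.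

How high does the saddle point stand? Unless something else is named, barriers are counted from the reactant at its lowest located minimum and given in electronic energy, in the gas phase, at ωB97M-V/def2-TZVP//B3LYP-D3(BJ)/def2-SVP. With the saddle point and the minima on both sides kept as optimised at B3LYP-D3(BJ)/def2-SVP, the barrier in electronic energy above the reactant at its lowest located minimum in the gas phase comes to 33.5 kcal/mol at B3LYP-D3(BJ)/def2-SVP, 33.1 kcal/mol at B3LYP/6-31G(d), 40.4 kcal/mol at M06-2X/6-311+G(d,p), 39.0 kcal/mol at PBE0-D3(BJ)/def2-SVP and 40.6 kcal/mol at ωB97M-V/def2-TZVP. The blind forecast of 32.0 kcal/mol for the barrier in electronic energy above the reactant at its lowest located minimum at ωB97M-V/def2-TZVP//B3LYP-D3(BJ)/def2-SVP in the gas phase proved 8.6 kcal/mol too low.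

The step as a whole comes with a -1.4 kcal/mol reaction energy at ωB97M-V/def2-TZVP//B3LYP-D3(BJ)/def2-SVP in the gas phase, in electronic energy, between the separate, relaxed molecules of the two sides.

What does a surrounding medium do to the barrier? Going from the gas phase to a conductor-like polarizable continuum model of acetonitrile at B3LYP-D3(BJ)/def2-SVP, in electronic energy, lowers the barrier, counted from the reactant at its lowest located minimum, by 1.6 kcal/mol. With the other continuum treatment, going from the gas phase to the SMD (solvation model based on density) continuum model of acetonitrile at B3LYP-D3(BJ)/def2-SVP, in electronic energy, lowers the barrier, counted from the reactant at its lowest located minimum, by 1.2 kcal/mol. For the second medium, going from the gas phase to a conductor-like polarizable continuum model of toluene at B3LYP-D3(BJ)/def2-SVP, in electronic energy, moves the barrier, counted from the reactant at its lowest located minimum, by 0.8 kcal/mol: the two values count as about the same. The other continuum treatment of that medium completes the set: going from the gas phase to the SMD (solvation model based on density) continuum model of toluene at B3LYP-D3(BJ)/def2-SVP, in electronic energy, moves the barrier, counted from the reactant at its lowest located minimum, by 0.5 kcal/mol: the two values count as about the same.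

What remains is the look of the transition state. Bond orders are Wiberg bond orders in the IAO basis and charges are IAO charges, at B3LYP-D3(BJ)/def2-SVP. The two breaking bonds stand at a bond order of 0.57 for C7-C2 at the transition state and a bond order of 0.27 for C5-O4. In the ring, the same structure has a bond order of 1.29 for C7-C8, a bond order of 1.45 for C9-C5 and a bond order of 1.43 for C8-C9. Within the departing fragment there is a bond order of 1.52 for O4-C2.

How far have the breaking bonds come? C7-C2 has covered 40% of the way to its product bond order, and C5-O4 has covered 71% of the way to its product bond order. At the transition state, C5-O4 is further along than C7-C2. The step has a synchronicity of 0.72 at the transition state. The two breaking bonds have made 55% of their change in bond order on average at the transition state. The blind forecast that the transition state would be central holds: the transition state is central.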